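What sits on the reacting atoms? In `[Cl:2][C:6][Cl:9]` the carbon C6 carries two chlorines and nothing else. In `FC(F)(F)OC[C:1]#[CH:5]` a triple bond joins C1 to the terminal C5, which carries one hydrogen. C1 carries a methylene group, and that methylene leads through an oxygen to a trifluoromethyl group. The whole step reads `[Cl:2][C:6][Cl:9].FC(F)(F)OC[C:1]#[CH:5]>>FC(F)(F)OC[C:1]1=[CH:5][C@:6]1([Cl:2])[Cl:9]`. C6-C5 and C6-C1 form, and the ring of the drawn product has three atoms.

As drawn, from left to right, this step is an addition of a singlet carbene to an alkyne (a cyclopropene forms).

What barrier should such a pair have? The forecaster reasoned that an alkyne would be a poor partner for this carbene. It reasoned that the oxygen with its trifluoromethyl group would pull density out of the triple bond and raise the barrier. It thought that the chlorine lone pairs would temper the reactivity of the carbene. The forecaster expected a real activation energy in place of a barrierless capture. And the energy of the whole step? The forecaster reasoned that two new carbon-carbon single bonds would be set against one lost pi bond and a three-membered ring holding a double bond. It expected a clearly exothermic step. It judged that the chlorines would do little to change this balance.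

What has to be fixed before any number means something? The convention does: unless something else is named, an energy here is an electronic energy at ωB97M-V/def2-TZVP on geometries from B3LYP-D3(BJ)/def2-SVP in the gas phase, and a barrier is counted from the separated molecules. The calculation then gives a 5.3 kcal/mol barrier in electronic energy above the separated molecules at ωB97M-V/def2-TZVP//B3LYP-D3(BJ)/def2-SVP in the gas phase. On the barrier, the blind forecast of 9.0 kcal/mol for the barrier in electronic energy above the separated molecules at ωB97M-V/def2-TZVP//B3LYP-D3(BJ)/def2-SVP in the gas phase lies 3.7 kcal/mol over the calculated value.

Is one number enough? A sceptic asks next what the vibrations of the molecules do. Zero-point energy brings a 5.9 kcal/mol barrier in electronic energy with zero-point energy above the separated molecules at ωB97M-V/def2-TZVP//B3LYP-D3(BJ)/def2-SVP in the gas phase. In enthalpy the answer is a 5.7 kcal/mol barrier in enthalpy above the separated molecules at ωB97M-V/def2-TZVP//B3LYP-D3(BJ)/def2-SVP in the gas phase. And free energy? There the saddle point stands at a 16.9 kcal/mol barrier in free energy (harmonic, 1 atm) above the separated molecules at ωB97M-V/def2-TZVP//B3LYP-D3(BJ)/def2-SVP in the gas phase.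

How far can soft vibrations be trusted in that figure? The treatment of low modes after Grimme gives each vibration an entropy between that of a harmonic oscillator and that of a free rotor, closer to the rotor the softer the vibration, while zero-point energy and enthalpy stay harmonic. With it the figure is an 18.1 kcal/mol barrier in free energy (low modes after Grimme, 1 atm) above the separated molecules at ωB97M-V/def2-TZVP//B3LYP-D3(BJ)/def2-SVP in the gas phase.

Which standard state is meant must also be asked. The other standard state carries a 15.0 kcal/mol barrier in free energy (harmonic, 1 M) above the separated molecules at ωB97M-V/def2-TZVP//B3LYP-D3(BJ)/def2-SVP in the gas phase. The low-mode treatment there gives a 16.2 kcal/mol barrier in free energy (low modes after Grimme, 1 M) above the separated molecules at ωB97M-V/def2-TZVP//B3LYP-D3(BJ)/def2-SVP in the gas phase.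

Where does the step lead? The path ends with a reaction energy of -63.4 kcal/mol in electronic energy between the minima at the two ends of the path at ωB97M-V/def2-TZVP//B3LYP-D3(BJ)/def2-SVP in the gas phase. A check gives a reaction energy of -66.7 kcal/mol in electronic energy between the minima at the two ends of the path at B3LYP-D3(BJ)/def2-SVP in the gas phase. The third comparison yields a reaction energy of -67.3 kcal/mol in electronic energy between the separate, relaxed molecules of the two sides at ωB97M-V/def2-TZVP//B3LYP-D3(BJ)/def2-SVP in the gas phase. The blind forecast of -50.0 kcal/mol for the reaction energy in electronic energy between the separate, relaxed molecules of the two sides at ωB97M-V/def2-TZVP//B3LYP-D3(BJ)/def2-SVP in the gas phase lies 17.3 kcal/mol over the calculated value.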